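At the reactant end of the path, the bonds are those of two separate molecules. The reaction as drawn is `COc1ccc([C:8]#[N+:1][O-:5])cc1.[CH:2]#[CH:7]>>COc1ccc(-[c:8]2[n:1][o:5][cH:7][cH:2]2)cc1`. The step drawn here, read from left to right, is a 1,3-dipolar cycloaddition of a nitrile oxide to an alkyne. The nitrile oxide carries a benzene ring on C8, and that ring holds a methoxy group in the para position relative to C8. C8 is joined by a triple bond to N1, which bears the formal positive charge, and N1 is bonded to O5, which bears the formal negative charge. In the alkyne, C2 and C7 are joined by a triple bond, and each holds one hydrogen.

The product holds a ring of five atoms. Going round it, one meets C8, N1, O5, C7 and C2. Two bonds must form, C8-C2 and O5-C7. C8-N1 and C2-C7 are drawn as triple bonds in the reactants and as ring bonds in the product, and N1-O5 is drawn as a single bond on both sides. The benzene ring and the methoxy group stay as drawn.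

The level is B3LYP-D3(BJ)/def2-SVP in the gas phase, the energies are given in electronic energy and a barrier is counted from the complex of the two partners, unless something else is named. Bond orders are Wiberg bond orders in the IAO basis. Three matters stand open: the height of the barrier, the place of the transition state on the path, and the extent of change in the two forming bonds at that place. The atom pairs to watch are C8 with C2 and O5 with C7. The point at 3% of the stretch of the path in which the bonds change has an electronic energy at B3LYP-D3(BJ)/def2-SVP in the gas phase of 12.0 kcal/mol above the complex of the two partners, with 2.48 Å for C8-C2 (bond order 0.08), 2.52 Å for O5-C7 (0.07).

How high is the barrier? The calculation gives a barrier of 16.2 kcal/mol in electronic energy above the complex of the two partners at B3LYP-D3(BJ)/def2-SVP in the gas phase. Beside it stands a barrier of 18.7 kcal/mol in electronic energy above the complex of the two partners at ωB97M-V/def2-TZVP//B3LYP-D3(BJ)/def2-SVP in the gas phase. Where on the path does the transition state lie? The transition state lies at 24% of the stretch of the path in which the bonds change. How far have the two forming bonds changed at that place? At the transition state the two forming bonds stand, on average, at 20% of their change in bond order; under 40% counts as early and over 60% as late, so it is early; the per cent of the stretch measures something else, the place on the way. The reacting atoms C8, N1, O5, C7 and C2 form a ring of five atoms at the transition state. Along the path the bonds change in one stage.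

C8-C2 and O5-C7 are again the bonds to look at, now on the product side of the transition state. The point at 76% of the stretch of the path in which the bonds change has an electronic energy at B3LYP-D3(BJ)/def2-SVP in the gas phase of 32.7 kcal/mol below the complex of the two partners, with 1.59 Å for C8-C2 (bond order 1.03), 1.80 Å for O5-C7 (0.82). The point at 76% of that stretch is not the path's end: its energy stands 43.5 kcal/mol above the minimum at the product end of the path. The step as a whole has a reaction energy of -76.2 kcal/mol in electronic energy between the minima at the two ends of the path at B3LYP-D3(BJ)/def2-SVP in the gas phase.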